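How much does the barrier of this step differ from one level of theory to another?

Let us begin with the drawing, `CS[C:3](=[S:1])[O:5][c:7]1ccc(OC(C)=O)cc1>>CS[C:3]([S:1][c:7]1ccc(OC(C)=O)cc1)=[O:5]`, and with what sits on the reacting atoms. On the left, C3 carries three groups: S1 through a double bond, a methylsulfanyl group, and O5. O5 links C3 to C7, a carbon of a benzene ring. The para carbon of that ring bears an acetoxy group, which stays untouched on both sides of the arrow. On the right, the ring hangs on S1 through C7. So C7-S1 forms and C7-O5 breaks. O5-C3 rises to a double bond, and C3-S1 drops to a single bond.

The step drawn here, read from left to right, is a 1,3 shift of an aryl group from oxygen to sulfur in O-aryl thiono compounds.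

Your question needs a saddle point, and the calculation located it, with the minima on both sides, at B3LYP-D3(BJ)/def2-SVP. Every other level here is a single point on those geometries, with nothing reoptimised. What, then, is open? What does going from the geometry's own level to each other level do to the barrier? How high is the barrier at each level? And what of the reaction energy?

What follows is electronic energy at B3LYP-D3(BJ)/def2-SVP in the gas phase, with each barrier counted from the reactant at its lowest located minimum, wherever nothing else is named.

I will take the shifts first, going one functional after another, and within each functional one basis set after another. For the single point that keeps the functional of the optimisation and takes another basis set, with B3LYP-D3(BJ)/def2-SVP as the reference, B3LYP-D3(BJ)/6-31G(d)//B3LYP-D3(BJ)/def2-SVP moves the barrier, counted from the reactant at its lowest located minimum, by no more than 0.9 kcal/mol, in electronic energy in the gas phase: the two values count as about the same. Now comes a second functional, on two basis sets. On the first of them, with B3LYP-D3(BJ)/def2-SVP as the reference, M06-2X/6-311+G(d,p)//B3LYP-D3(BJ)/def2-SVP gives a barrier, counted from the reactant at its lowest located minimum, that is 3.5 kcal/mol higher, in electronic energy in the gas phase. On the second, with B3LYP-D3(BJ)/def2-SVP as the reference, M06-2X/6-31G(d)//B3LYP-D3(BJ)/def2-SVP gives a barrier, counted from the reactant at its lowest located minimum, that is 5.3 kcal/mol higher, in electronic energy in the gas phase. A third functional also comes on two basis sets. With the first, with B3LYP-D3(BJ)/def2-SVP as the reference, ωB97X-D/6-311+G(d,p)//B3LYP-D3(BJ)/def2-SVP gives a barrier, counted from the reactant at its lowest located minimum, that is 1.7 kcal/mol higher, in electronic energy in the gas phase. With the second, with B3LYP-D3(BJ)/def2-SVP as the reference, ωB97X-D/def2-TZVP//B3LYP-D3(BJ)/def2-SVP gives a barrier, counted from the reactant at its lowest located minimum, that is 2.1 kcal/mol higher, in electronic energy in the gas phase.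

With the shifts told, the barriers themselves remain, in the same order of levels and with the reference in front. Level after level on the same structures (the saddle point and the minima on both sides, from B3LYP-D3(BJ)/def2-SVP), the barrier in electronic energy above the reactant at its lowest located minimum in the gas phase reads 41.0 kcal/mol at B3LYP-D3(BJ)/def2-SVP, 40.1 kcal/mol at B3LYP-D3(BJ)/6-31G(d), 44.5 kcal/mol at M06-2X/6-311+G(d,p), 46.3 kcal/mol at M06-2X/6-31G(d), 42.7 kcal/mol at ωB97X-D/6-311+G(d,p) and 43.1 kcal/mol at ωB97X-D/def2-TZVP.

That leaves the reaction energy of the step, taken on these structures and in this order of levels. The geometry's own level puts the step at a reaction energy of -13.7 kcal/mol in electronic energy between the reactant and the product, each at its lowest located minimum at B3LYP-D3(BJ)/def2-SVP in the gas phase. Next stands a reaction energy of -13.4 kcal/mol in electronic energy between the reactant and the product, each at its lowest located minimum at B3LYP-D3(BJ)/6-31G(d)//B3LYP-D3(BJ)/def2-SVP in the gas phase. For the second functional, the step shows a reaction energy of -13.9 kcal/mol in electronic energy between the reactant and the product, each at its lowest located minimum at M06-2X/6-311+G(d,p)//B3LYP-D3(BJ)/def2-SVP in the gas phase, and then a reaction energy of -11.9 kcal/mol in electronic energy between the reactant and the product, each at its lowest located minimum at M06-2X/6-31G(d)//B3LYP-D3(BJ)/def2-SVP in the gas phase. For the third, the pair is a reaction energy of -15.3 kcal/mol in electronic energy between the reactant and the product, each at its lowest located minimum at ωB97X-D/6-311+G(d,p)//B3LYP-D3(BJ)/def2-SVP in the gas phase and a reaction energy of -15.7 kcal/mol in electronic energy between the reactant and the product, each at its lowest located minimum at ωB97X-D/def2-TZVP//B3LYP-D3(BJ)/def2-SVP in the gas phase.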